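The labelled reaction `[CH:6]#[N+:1][NH-:5].CO/[CH:4]=[CH:9]\C>>CO[C@H:4]1[NH:5][N:1]=[CH:6][C@H:9]1C` sets out the bonds to be made and broken between its numbered atoms. The step drawn here, read from left to right, is a 1,3-dipolar cycloaddition of a nitrile imine to an alkene. C6-C9 and N5-C4 are the two new bonds, and none of the bonds drawn in the reactants breaks outright. The first reactant, `[CH:6]#[N+:1][NH-:5]`, is the nitrile imine, a chain of three heavy atoms. C6 carries one hydrogen and is triple-bonded to N1; N1 carries the formal positive charge; N5, at the other end of the chain, carries one hydrogen and the formal negative charge. The second reactant, `CO/[CH:4]=[CH:9]\C`, is the alkene. C4 and C9 share its double bond and each carries one hydrogen; C4 also carries a methoxy group through the oxygen atom, and C9 carries a methyl group. The drawing places these two groups cis across the double bond. Each end of the nitrile imine is joined to one alkene carbon: C6, the carbon end, bonds to the methyl-bearing C9, and N5, the nitrogen end, bonds to the methoxy-bearing C4. C6-N1 drops to a double bond and C9-C4 drops to a single bond, while N1-N5 is drawn single on both sides of the arrow. At the saddle point the reacting atoms form a ring of five atoms. The product, `CO[C@H:4]1[NH:5][N:1]=[CH:6][C@H:9]1C`, is an uncharged five-membered ring with its two nitrogen atoms adjacent; C4 and C9 are now stereocentres, and N5 keeps its hydrogen as an N-H group. Gas phase, electronic energies, barriers from the separated molecules; the geometries come from B3LYP-D3(BJ)/def2-SVP. Between B3LYP/def2-SVP and B3LYP-D3(BJ)/def2-SVP this step's barrier moves by -5.8 kcal/mol: from 8.6 kcal/mol to 2.8 kcal/mol. That move has a median of -6.6 kcal/mol in its class (173 steps computed alike) and runs from -7.9 kcal/mol to -5.7 kcal/mol in eight of ten: this step lies inside that span. Add the class's median to a barrier at B3LYP/def2-SVP: in eight of ten or more of these steps the sum lay within 1.3 kcal/mol of the barrier at B3LYP-D3(BJ)/def2-SVP; on a next step of the class allow for as much. Tried on this step: 2.0 kcal/mol expected, 2.8 kcal/mol found at B3LYP-D3(BJ)/def2-SVP: off by 0.8 kcal/mol, inside the allowance.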